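Note to self, start with what sits at the reacting atoms as drawn: `C[C:4](=[O:3])[C:2](c1ccco1)=[C:8]=[O:9].C1C[C:7](=[O:10])C1>>C[C:4]1=[C:2](c2ccco2)[C:8](=[O:9])[O:10][C:7]2(CCC2)[O:3]1`. The step drawn here, read from left to right, is a [4+2] cycloaddition of an alpha-oxoketene with a carbonyl compound to a 1,3-dioxin-4-one.

The left-hand molecule is a ketene with C8 as its central carbon, doubly bonded to both C2 and O9. C2 carries two substituents: a furan ring, attached through the carbon next to the furan oxygen, and an acetyl group. The carbonyl carbon of that acetyl group is C4, which bears O3 and a methyl group. The second molecule is cyclobutanone, with C7 as the carbonyl carbon and O10 as its oxygen. Two ring methylene groups flank C7.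

The right-hand side is one molecule, built on a six-membered ring of C4, C2, C8, O10, C7 and O3. Two bonds are new here: O3-C7 forms and C8-O10 forms. No atom leaves, and no bond is gone outright. The old bonds change in order instead: O3-C4 drops to a single bond, C7-O10 drops to a single bond, and C2-C8 drops to a single bond, while C4-C2 rises to a double bond. At the ends of that ring double bond, the methyl group stands on C4 and the furan ring on C2. C8 is now the ring carbonyl carbon, with O9 as its oxygen. C7 belongs to both the new ring and the four-membered ring, and it bears O3 and O10.

The geometries come from B3LYP-D3(BJ)/def2-SVP and stay the same at both levels; each reaction energy is taken between the separate, relaxed molecules of the two sides; the comparison is of electronic energies in the gas phase. This step's reaction energy reads -25.8 kcal/mol at B3LYP/def2-SVP and -32.8 kcal/mol at B3LYP-D3(BJ)/def2-SVP, a shift of -7.0 kcal/mol. Among the 473 steps counted for this class, the median shift is -6.1 kcal/mol, with eight of ten between -7.6 kcal/mol and -4.3 kcal/mol; this step, one of those counted, lies inside that span. Given a further step of the class, take 6.1 kcal/mol off its reaction energy at B3LYP/def2-SVP to estimate the one at B3LYP-D3(BJ)/def2-SVP, usually to within 1.8 kcal/mol (how far the span above reaches from its median); what the margin covers is the shift's spread among the counted steps, not the error of either level. Worked on this step, -25.8 kcal/mol less 6.1 kcal/mol makes -31.9 kcal/mol; the value computed at B3LYP-D3(BJ)/def2-SVP is -32.8 kcal/mol, a gap of 0.9 kcal/mol, inside the margin.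

How often such an estimate holds was counted on some computed cases of the class; for further cases it may hold less often.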